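`C[Si](C)(C)C[C:1]1=[CH:2][C:6](=O)[C@H:3]1F`

Which bonds have to be made and broken among C1, C2, C3 and C6? Here is the reaction as drawn, so that you can read them off yourself: `C[Si](C)(C)C[C:1]1=[CH:2][C:6](=O)[C@H:3]1F>>C[Si](C)(C)C/[C:1]([CH:2]=[C:6]=O)=[CH:3]\F`. As drawn, from left to right, this step is an electrocyclic ring opening of a cyclobutenone to a vinylketene.

Start on the left. What is the reactant? It is `C[Si](C)(C)C[C:1]1=[CH:2][C:6](=O)[C@H:3]1F`, a four-membered carbon ring made up of C1, C2, C6 and C3. Walk round that ring with me. C1 and C2 are joined by the double bond of the ring. C6 is the carbonyl carbon, and its oxygen stands outside the ring. C3 is the saturated ring carbon, and it closes the ring through its bonds to C6 and to C1.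

Now the right-hand side. What is the product? It is `C[Si](C)(C)C/[C:1]([CH:2]=[C:6]=O)=[CH:3]\F`, an open chain with no ring left in it. There C6 is doubly bonded to its oxygen and doubly bonded to C2 as well, so C6 is the central carbon of the ketene unit. C2 is singly bonded to C1, and C1 is doubly bonded to C3.

Now compare the two drawings bond by bond. C6-C3 breaks, and this is the ring bond between the carbonyl carbon and the carbon that bears the fluorine. Does any new bond form between atoms that were apart? You can check that none does: every other pair in question is already bonded in the reactant. C6-C2 rises to a double bond. C1-C3 rises to a double bond. C2-C1 drops to a single bond.

And what do these atoms carry? C3 bears a fluorine and a hydrogen, and in the reactant it is a stereocentre, as drawn. In the product C3 is a doubly bonded carbon with the same two substituents, so that stereocentre is gone. C1 bears a trimethylsilylmethyl group: a methylene joined to a silicon that has three methyl groups. C2 bears a hydrogen, and C6 bears only its oxygen. C1 and C3 are neighbours, so the fluorine and the trimethylsilylmethyl group stand on adjacent carbons on both sides of the reaction.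

Counted from the minimum at the reactant end of the path, the energies are electronic, at B3LYP-D3(BJ)/def2-SVP in the gas phase; how far a bond has come is measured by the share made of its change in Wiberg bond order from end to end of the path. 22.9 kcal/mol up to the saddle point, +1.6 kcal/mol from end to end of the path. The saddle point has C6-C3 at 2.09 Å (bond order 0.41). The breaking bond has come 57% of its way at the saddle point; the 632 steps of its class computed alike show a median of 59%, eight of ten between 56% and 63%: this step lies at the lower edge of that span, within a point of its end. Cut in two at their median reaction energy, -1.5 kcal/mol, these steps part so: the half with the lower reaction energies has its saddle points at a median of 58%, the other half at 60%: in this class the bonds have come less far at the saddle points of the steps with the lower reaction energies; this step is of the half with the higher reaction energies. Three classes, computed alike and ordered by their median reaction energies, each with that median and, behind it, the median of how far the bonds have come at its saddle points: 57 steps of the kind a 1,3-dipolar cycloaddition of an azomethine imine to an alkyne: -58.7 kcal/mol, 24%; 94 steps of the kind a six-electron ring closure of a dienylketene to a cyclohexa-2,4-dienone: -28.2 kcal/mol, 28%; this step's own class, 632 steps: -1.5 kcal/mol, 59%. Within 4 points of the median of this step's class: there lie eight of ten or more of its steps, and so much a next step of the class has to allow for; less far the lower that next step's reaction energy.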